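What does this molecule lose, which bonds change as it does so, and how far apart do two kinds of calculation place the barrier of the step?

Begin with the groups in the reaction as drawn: `N#C[C:5]1=[C:2](C#N)[C@H:1]2[CH2:11][CH2:7][C@@H:10]1[CH:3]=[C:8]2C(=O)C(F)(F)F>>N#C[c:5]1[c:2](C#N)[cH:1][c:8](C(=O)C(F)(F)F)[cH:3][cH:10]1.[CH2:11]=[CH2:7]`. The step drawn here, read from left to right, is a retro-Diels-Alder loss of an alkene from a bicyclooctadiene to an arene.

Take the reactant bridge by bridge. Two bridgehead carbons, C1 and C10, each bear one hydrogen, and three bridges of two carbons join them. One bridge is C2 and C5, joined by a double bond, and each of these two atoms carries a cyano group. A second bridge is C8 and C3, also joined by a double bond. C8 stands next to C1 and carries the trifluoroacetyl group, a carbonyl carbon bonded to a trifluoromethyl group, while C3 bears one hydrogen and stands next to C10. The third bridge is saturated: C11 on C1 and C7 on C10, two methylene groups joined by a single bond, with no substituent on either.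

The methylene bridge is the part that leaves. C1-C11 breaks and C10-C7 breaks, and C7-C11 rises to a double bond, which gives ethene. The six carbons left behind, C1, C2, C5, C10, C3 and C8, make up the one ring of the arene. C1-C2, C1-C8, C5-C10 and C10-C3 gain double-bond character, and C2-C5 and C3-C8 give up the double bonds of the reactant. C1 and C10 each keep their hydrogen, the two cyano groups stay on C2 and C5, and the trifluoroacetyl group stays on C8.

Geometries from B3LYP-D3(BJ)/def2-SVP; on them electronic energies in the gas phase, barriers from the reactant at its lowest located minimum. At B3LYP-D3(BJ)/def2-SVP this step's barrier is 30.9 kcal/mol, at ωB97M-V/def2-TZVP 37.0 kcal/mol: a move by +6.1 kcal/mol. That move has a median of +6.8 kcal/mol in its class (78 steps computed alike) and runs from +6.0 kcal/mol to +8.0 kcal/mol in eight of ten: this step lies inside that span. What to allow for on a next step of this class computed alike: 1.2 kcal/mol around the barrier at B3LYP-D3(BJ)/def2-SVP with the class's median added, as in eight of ten or more of these steps. Held against this step: the sum, 37.7 kcal/mol, lies 0.7 kcal/mol from the barrier at ωB97M-V/def2-TZVP, 37.0 kcal/mol: inside the allowance.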